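Look at the groups on the reacting atoms in `C[C:2](=O)[CH:8](N)[C:9](=[O:1])[NH2:6]>>N[CH:8]=[C:9]=[O:1].C[C:2](=O)[NH2:6]`: C8 bears an amino group and one hydrogen, and it stands between C2, the carbonyl carbon of an acetyl group, and C9, the carbonyl carbon of a primary amide. The bonds that change in this step: a carbon-nitrogen bond forms, a carbon-carbon bond breaks, a carbon-nitrogen bond breaks and a carbon-carbon single bond becomes a double bond; the members of its class, steps that start from one molecule, drawn from two public data sets and recomputed here, share this pattern. The class takes in which changing bonds share an atom and leaves out all else in a structure; in size the members go up to 10 non-hydrogen atoms. What does the reactant hold at the amide end? One molecule, with N6 as the amide nitrogen on C9 and O1 as the oxygen on that same carbon, while C2 carries a methyl group and its own oxygen. Where does N6 end up? On C2: the C2-N6 bond forms and C9-N6 breaks, and in the same step C8-C2 breaks. What is left of the old chain between the carbonyl carbons? C8 and C9, and C8-C9 rises to a double bond. At the saddle point the four atoms C2, C8, C9 and N6 form a ring, and O1 lies outside it. The products are two molecules. One is a ketene: C9 now bears C8 and O1, and C8 bears its amino group, its hydrogen and the new double bond. The other is acetamide, whose C2 now bears N6 in place of C8. B3LYP-D3(BJ)/def2-SVP, gas phase, for energies, geometries and harmonic frequencies alike; in this class one molecule passes through the saddle point, and both barriers count from the minimum at the reactant end of the path. Vibrations keep half a quantum each even at absolute zero: the zero-point energy; its change on the way to the saddle point goes into the barrier. This step's barrier goes from 60.5 kcal/mol in electronic energy to 59.2 kcal/mol with zero-point energy: by -1.3 kcal/mol. Among 387 steps of this class the correction runs from -3.4 kcal/mol to -1.6 kcal/mol in four cases of five, with -2.6 kcal/mol as its median; the step told here lies over that range. On a further step of the class take 2.6 kcal/mol off the electronic barrier and keep a margin of 1.0 kcal/mol: that held in at least four of five counted steps. On this step the rule predicts 57.9 kcal/mol, the calculation finds 59.2 kcal/mol, 1.3 kcal/mol away, outside the margin.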